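`C=[C:1]=[CH:9][N:3]=[C:5](C)C`

Student: What does this step do to its atoms, and how high is its barrier?

Tutor: The ring of atoms in which the bonds change is a ring of four atoms at the saddle point: C1, C9, N3 and C5 of `C=[C:1]=[CH:9][N:3]=[C:5](C)C>>C=[C:1]1[CH:9]=[N:3][C:5]1(C)C`. The class of this step gathers steps that start from one molecule, drawn from a public data set and recomputed at one level, in each of which, as here, a carbon-carbon bond forms, a carbon-nitrogen single bond becomes a double bond, a carbon-carbon double bond becomes a single bond and a carbon-nitrogen double bond becomes a single bond. Of a structure only the changing bonds, and which of them have an atom in common, decide on membership; 10 non-hydrogen atoms is the largest member's size.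

Take the reactant along its open chain. A methylene end is double-bonded to C1, and C1 is double-bonded to C9, so two double bonds meet at C1, which carries no hydrogen. C9 carries one hydrogen and a single bond to N3. N3 carries no hydrogen and is double-bonded to C5, and C5 carries two methyl groups.

Now the changes, all within this one molecule. C5-C1 forms, joining the two ends of the stretch C1, C9, N3, C5. C9-C1 drops to a single bond. C9-N3 rises to a double bond. C5-N3 drops to a single bond. What is new in the product is a ring, in which C5 is bonded to two methyl groups, N3 and C1, and the methylene end is attached to C1 outside the ring.

Measured from the minimum at the reactant end of the path, the two barriers share one level, B3LYP-D3(BJ)/def2-SVP in the gas phase, which also gave geometries and harmonic frequencies; in this class one molecule passes through the saddle point. At absolute zero the vibrations still hold energy, the zero-point energy; its change up to the saddle point corrects the electronic barrier. This step has an electronic barrier of 36.5 kcal/mol; with zero-point energy it stands at 35.8 kcal/mol: a correction of -0.7 kcal/mol. 190 of this class's steps give a median correction of -0.9 kcal/mol; their middle four fifths span -1.7 kcal/mol to -0.4 kcal/mol; the step told here lies inside that range. The rule to carry over: electronic barrier less 0.9 kcal/mol gives the barrier with zero-point energy, within 0.8 kcal/mol for at least four in five counted steps. Here: 36.5 kcal/mol less 0.9 kcal/mol leaves 35.6 kcal/mol, against 35.8 kcal/mol computed: 0.2 kcal/mol apart, inside the margin.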